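`C/[C:1](C1OCCO1)=[S+:6]\[O-:4].C[C:8]#[CH:2]>>C[C@:1]1(C2OCCO2)[S:6][O:4][CH:2]=[C:8]1C`

`CCC/[C:1](C)=[S+:6]/[O-:4].C[C:8]#[CH:2]>>CCC[C@@:1]1(C)[S:6][O:4][CH:2]=[C:8]1C`

Taken from left to right as drawn, the one reaction is a 1,3-dipolar cycloaddition of a sulfine (a thiocarbonyl oxide) to an alkyne and so is the other.

Same in both members: the left-hand side holds a sulfine and propyne, and the right-hand side holds one molecule, a five-membered ring of C1, S6, O4, C2 and C8. In each sulfine, C1 is double-bonded to S6 and S6 carries O4, with a formal plus charge on S6 and a formal minus charge on O4. In propyne, C8 carries the methyl group, C2 carries a hydrogen, and C8-C2 is a triple bond. Two bonds form, the same two in each member: C1-C8 and O4-C2. C1-S6 drops to a single bond, C8-C2 is drawn as a double bond on the right-hand side, and the formal charges on S6 and O4 are gone. No drawn connection between two atoms is lost outright. Now the one change of group. C1 bears a 1,3-dioxolan-2-yl ring in the 1,3-dioxolan-2-yl member, joined through the ring carbon between its two oxygens, and a straight propyl chain in the propyl member, joined through its end carbon. That group sits directly on C1, an atom whose bonds change, on both sides of the reaction.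

The four reaction energies are electronic energies, computed for the gas phase; for both members the reaction energy is taken between the separate, relaxed molecules of the two sides, right-hand side less left-hand side; structures are not part of the comparison: reactants and products are those optimised at B3LYP-D3(BJ)/def2-SVP for both levels; lower means further towards the negative; at 1.0 kcal/mol or less apart, two reaction energies are too close to call. The reaction energies at B3LYP-D3(BJ)/def2-SVP are -61.4 kcal/mol (the 1,3-dioxolan-2-yl member) and -57.0 kcal/mol (the propyl member): the 1,3-dioxolan-2-yl member is lower in reaction energy by 4.4 kcal/mol. The 1,3-dioxolan-2-yl member has a reaction energy of -42.8 kcal/mol at B3LYP-D3(BJ)/def2-TZVP, the propyl member one of -38.9 kcal/mol; the difference comes to 3.9 kcal/mol, and the lower value belongs to the 1,3-dioxolan-2-yl member. On paper, the propyl member's reaction forwards and the 1,3-dioxolan-2-yl member's backwards add up to an exchange, whose energy is the propyl member's reaction energy less the 1,3-dioxolan-2-yl member's. The step from B3LYP-D3(BJ)/def2-SVP to B3LYP-D3(BJ)/def2-TZVP changes the reaction energy of the 1,3-dioxolan-2-yl member by +18.6 kcal/mol and that of the propyl member by +18.1 kcal/mol; the difference reads +4.4 kcal/mol at B3LYP-D3(BJ)/def2-SVP and +3.9 kcal/mol at B3LYP-D3(BJ)/def2-TZVP and so changes by 0.5 kcal/mol. From 461 reactions of this class 566 pairs were formed and counted: by size, reaction energies shift by 18.9 kcal/mol in the median and differences change by 0.6 kcal/mol; eight in ten differences change by no more than 1.3 kcal/mol; of 435 pairs with a lower member at B3LYP-D3(BJ)/def2-SVP, that member is still the lower at B3LYP-D3(BJ)/def2-TZVP in 389, the other one in none, and the call is too close in 46; this pair was itself counted. In the case of one more pair from this class, the difference at B3LYP-D3(BJ)/def2-TZVP can be put equal to the one at B3LYP-D3(BJ)/def2-SVP, a rule that is off by 1.3 kcal/mol or less eight times out of ten; of the 435 ranked pairs the ranking survives in 389; the 0.6 kcal/mol of a difference compares with 18.9 kcal/mol for a reaction energy on its own: at least double; the 1.3 kcal/mol reflects how the differences scatter, not how accurate either level is. This pair: a change of 0.5 kcal/mol in the difference, within the 1.3 kcal/mol that covers eight pairs in ten; the 1,3-dioxolan-2-yl member stays the lower member, at B3LYP-D3(BJ)/def2-SVP and at B3LYP-D3(BJ)/def2-TZVP.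

How often such an estimate holds was counted on some computed cases of the class; for further cases it may hold less often.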